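I start at the reactant end, with every bond still as drawn. One partner is `[C-:1]#[O+:8]`, carbon C1 tied to oxygen O8. The other is `C/[C:4](O)=[CH:2]\[CH:3](C)O`. In it, C4 carries a methyl group and a hydroxyl group and is doubly bonded to C2. C2 holds one hydrogen and is singly bonded to C3. C3 carries a methyl group and a hydroxyl group of its own.

Now the product, `C[C:4](O)([CH:2]=[C:1]=[O:8])[CH:3](C)O`. I read it atom by atom. C2 is joined to C1 here, so C2-C1 forms. C3 now hangs on C4, so C4-C3 forms. C3 is gone from C2, so C3-C2 breaks. The bond C4-C2 drops to a single bond. The bond C1-O8 is drawn triple on one side and double on the other. That is the whole ledger: a carbon atom lands on C2, and the group on C3 moves over to the neighbouring carbon C4.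

What do I want to know? Where on the path does the transition state lie? How high is it? Do the three bonds change in one go or in separate episodes? And at the top, which of them has come how far?

I fix my terms: by bond order is meant the Wiberg bond order in the IAO basis, by charge the IAO charge. I also fix the energy convention: what follows is electronic energy at B3LYP-D3(BJ)/def2-SVP in the gas phase wherever nothing else is named, with each barrier counted from the complex of the two partners.

I walk forward. At my opening stop I look at the gap from C1 to C2 and at whether C3 still sits on C2. In the calculation, 25% into the stretch of the path in which the bonds change, the electronic energy at B3LYP-D3(BJ)/def2-SVP in the gas phase stands at 44.7 kcal/mol above the complex of the two partners; C2-C1 is 2.01 Å long (bond order 0.42), C4-C3 is 2.35 Å long (0.04), C3-C2 is 1.57 Å long (0.91).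

I move on to the top. The thing to look at there is C3, which stands between its old partner C2 and its new partner C4. As for the location, the transition state comes at 64% of the stretch of the path in which the bonds change. There, 64% into the stretch of the path in which the bonds change, the electronic energy at B3LYP-D3(BJ)/def2-SVP in the gas phase stands at 72.4 kcal/mol above the complex of the two partners; C2-C1 is 1.49 Å long (bond order 1.22), C4-C3 is 2.26 Å long (0.28), C3-C2 is 2.07 Å long (0.37). The computed verdict on its character: judged by how far the bond changes have come, the transition state is central.

Which bonds have come how far at that point? The bond orders settle two comparisons. C2-C1 is further along than C4-C3 at the transition state. Likewise, at the transition state, C4-C3 is less advanced than C3-C2.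

Is there any pause on the way? According to the computed path, along the path the bonds change in one stage.

Now the height. The path's own top amounts to a barrier in electronic energy above the complex of the two partners at B3LYP-D3(BJ)/def2-SVP in the gas phase that comes to 72.4 kcal/mol. A single-point energy on the same geometries yields a barrier in electronic energy above the complex of the two partners at ωB97M-V/def2-TZVP//B3LYP-D3(BJ)/def2-SVP in the gas phase that comes to 83.8 kcal/mol.

One stop remains, near the product end. I look at C4-C3, the bond that has to close for the migrating carbon to arrive, and at what remains between C3 and C2. The computed structure answers: 97% into the stretch of the path in which the bonds change, the electronic energy at B3LYP-D3(BJ)/def2-SVP in the gas phase stands at 37.2 kcal/mol above the complex of the two partners; C2-C1 is 1.31 Å long (bond order 1.75), C4-C3 is 1.94 Å long (0.76), C3-C2 is 2.46 Å long (0.01).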